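Notes to self on the methyl shift in `N[c:2]1[cH:1][c:4]([CH3:8])[cH:6][nH:7]1`. Start with what the drawing shows. The ring has five atoms: N7, C2, C1, C4 and C6. C2 carries the amino group and sits next to N7. C4 carries the methyl carbon C8. C6 bears one hydrogen and is bonded to both C4 and N7. C1 bears one hydrogen and links C2 to C4.

The product is `N[C+:2]1[CH:1]=[C-:4][C@H:6]([CH3:8])[NH:7]1`. C8-C4 breaks and C8-C6 forms, so the methyl group moves over to the neighbouring ring carbon. C6 ends with four single bonds and is a stereocentre. As drawn, C2 has a formal positive charge and C4 a formal negative charge. C8, C4 and C6 are the three reacting atoms, and they make a ring of three atoms at the transition state.

What would one expect from the structures alone? The forecaster reasoned that the ring would give up its cyclic stabilisation in this step. It thought that the amino group could relieve the positive charge on C2 only partly, and that the negative charge on C4 would have nowhere to spread. The forecaster concluded that the product should lie very high, and that the transition state should therefore sit close to it in energy and geometry. The forecaster pictured a bridged arrangement in which the methyl carbon would be partly bound to both ring carbons at once, so it expected neither bond change to be a clear leader. The forecaster held that no hidden intermediate should appear, and that the path should run smoothly through a single saddle down to the product. For the barrier, it reasoned that the lost ring stabilisation, the bridge of three centres and the charge separation would all stack up, so it expected a value beyond that of ordinary shifts.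

Conventions, so I need them only here: the level is B3LYP-D3(BJ)/def2-SVP in the gas phase and the energies are given in electronic energy, unless something else is named; a barrier is counted from the minimum at the reactant end of the path. Also, the bond orders are of Wiberg's kind, in the IAO basis and the charges are IAO charges.

Now along the path. The place to look is the triangle of C8, C4 and C6 at the top of the profile. The calculation gives that at 54% of the stretch of the path in which the bonds change the electronic energy at B3LYP-D3(BJ)/def2-SVP in the gas phase is 87.6 kcal/mol above the minimum at the reactant end of the path, with C8-C6 at 1.85 Å (bond order 0.55), C8-C4 at 1.92 Å (0.46). On the location of the saddle: the blind forecast that the transition state would be late does not hold: judged by how far the bond changes have come, the transition state is central. On the sequence of the two bonds: the forecast that the two bonds would change together along the path is left without a verdict here.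

How high is the top? From the path's own level the calculation gives a barrier of 87.6 kcal/mol in electronic energy above the minimum at the reactant end of the path at B3LYP-D3(BJ)/def2-SVP in the gas phase. The second level, on the same geometries, gives a barrier of 83.7 kcal/mol in electronic energy above the minimum at the reactant end of the path at ωB97M-V/def2-TZVP//B3LYP-D3(BJ)/def2-SVP in the gas phase. On the height: the blind forecast of 70.0 kcal/mol for the barrier in electronic energy above the minimum at the reactant end of the path at B3LYP-D3(BJ)/def2-SVP in the gas phase came out 17.6 kcal/mol too low.

Next, look at the product end, where the methyl carbon should be checked against both ring carbons once again. The calculation gives that at 96% of the stretch of the path in which the bonds change the electronic energy at B3LYP-D3(BJ)/def2-SVP in the gas phase is 67.7 kcal/mol above the minimum at the reactant end of the path, with C8-C6 at 1.58 Å (bond order 0.94), C8-C4 at 2.23 Å (0.08). On the shape of the whole path: the blind forecast that the path would run in one stage holds: the path runs in one stage.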